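`C[N-:6][N+:4]#[C:2]C(F)(F)F.CC(=O)N(C)C[C:9]#[CH:5]`

Two bonds have to be made, C2-C5 and N6-C9, and the drawing marks none to break outright: `C[N-:6][N+:4]#[C:2]C(F)(F)F.CC(=O)N(C)C[C:9]#[CH:5]>>CC(=O)N(C)C[c:9]1[n:6](C)[n:4][c:2](C(F)(F)F)[cH:5]1`. The step drawn here, read from left to right, is a 1,3-dipolar cycloaddition of a nitrile imine to an alkyne.

On the left stands the nitrile imine `C[N-:6][N+:4]#[C:2]C(F)(F)F`, a chain of three reacting atoms: N6, N4 and C2. N6 carries the formal negative charge and a methyl group. N4, in the middle, carries the formal positive charge; a single bond ties it to N6 and a triple bond ties it to C2. C2 carries a trifluoromethyl group.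

The alkyne beside it is `[CH:5]#[C:9]CN(C)C(C)=O`, and its triple bond joins C5 and C9. C5 is the open end of the chain and carries one hydrogen. C9 carries a methylene group, and that methylene leads to an amide nitrogen with a methyl group and an acetyl group on it.

On the right stands one molecule, the pyrazole `CC(=O)N(C)C[c:9]1[cH:5][c:2](C(F)(F)F)[n:4][n:6]1C`, with no formal charges. Its five-membered ring runs N6, N4, C2, C5, C9 and back to N6, with three atoms from the nitrile imine and two from the alkyne. C2-C5 forms between the carbon with the trifluoromethyl group and the carbon with the hydrogen. N6-C9 forms between the nitrogen with the methyl group and the carbon with the methylene arm, and it closes the ring. The triple bonds C2-N4 and C5-C9 of the left side each stand on the right side as ring bonds. N4 is the one ring atom with nothing attached beyond its two ring neighbours.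

All energies are electronic energies in the gas phase; reaction energies are differences between the separate, relaxed molecules of the two sides; the geometries come from B3LYP-D3(BJ)/def2-SVP and stay the same at both levels. This step's reaction energy reads -121.5 kcal/mol at B3LYP-D3(BJ)/def2-SVP and -111.6 kcal/mol at B3LYP-D3(BJ)/def2-TZVP; the shift is +9.9 kcal/mol. Within the class, over 384 counted steps, the shift has a median of +8.7 kcal/mol, eight of ten from +7.9 kcal/mol to +10.2 kcal/mol; this step, one of those counted, lies inside that span. For a further step of this class, add 8.7 kcal/mol to its reaction energy at B3LYP-D3(BJ)/def2-SVP to estimate the one at B3LYP-D3(BJ)/def2-TZVP, give or take 1.5 kcal/mol, that span's farthest reach from its median; the margin tells how well the one level can stand in for the other in this class, not how accurate either is. Worked on this step, -121.5 kcal/mol plus 8.7 kcal/mol makes -112.8 kcal/mol, against -111.6 kcal/mol at B3LYP-D3(BJ)/def2-TZVP; 1.2 kcal/mol apart, inside the margin.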